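The case under discussion is a single step, drawn as `O=C(c1ccc(cc1)C(=O)C(C)(C)C)[N:3]([CH2:5])C(=O)c1ccc(cc1)C(=O)C(C)(C)C.N#C[CH:8]=[CH2:1]>>O=C(c1ccc(C(C(C)(C)C)=O)cc1)[N:3]([CH2:5][CH2:1][CH:8]C#N)C(=O)c1ccc(cc1)C(C(C)(C)C)=O`. At first sight the forecaster judged that a primary radical at C5 would attack the unsubstituted terminal carbon C1 of the acrylonitrile. It reasoned that the unpaired electron would move to C8, where the cyano group should stabilise it. It argued that turning a pi bond into a sigma bond should make the step strongly exothermic, and it concluded that the transition state should come early.

The forecaster expected attack at C1 to meet almost no obstruction. It reasoned that the two aroyl groups would tie up the nitrogen lone pair. Each para ketone group was thought to draw on that lone pair further. The forecaster inferred that the nitrogen could donate only weakly into the radical centre, and that the radical would be much less nucleophilic than an ordinary aminomethyl radical. It judged that this would weaken the polar match with the alkene, but it reasoned that the limited stabilisation would keep the radical reactive. The forecaster expected a barrier like that of a simple primary alkyl radical adding to an acceptor alkene. It assumed that a weak attraction between the partners would add to this, since the acrylonitrile might sit against an aromatic ring or the imide and would have to move to the radical carbon. It expected a small positive free-energy correction as well, because the new bond should stiffen soft modes and add zero-point energy. It reasoned that an early transition state would leave the forming C5-C1 bond long.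

As drawn, the step is an addition of a carbon radical to an alkene that bears an acceptor group.

Behind energies and coordinates stands the neural network potential OrbMol v2. Barriers count from the complex of both partners, as gas-phase free energy (298 K and 1 atm, Grimme's treatment of low modes).

The calculation finds a barrier of 9.9 kcal/mol. The blind guess of 7.5 kcal/mol for the barrier came out 2.4 kcal/mol too low. Next comes a reaction energy that comes to -19.3 kcal/mol from the first minimum to the last. A single arrangement and conformer of the partners was followed, and a lower one is not ruled out.

In the drawn product C5-C1 is a new bond and C1-C8 becomes a single bond. The geometries of the acrylonitrile carbons show a C1-C8 length of 1.33 Å at the reactant end, a C1-C8 distance of 1.36 Å at the transition state and a C1-C8 distance of 1.49 Å at the end of the path. Beside the radical carbon stands N3, with an N3-C5 separation of 1.39 Å at the start of the path, an N3-C5 distance of 1.39 Å at the saddle and an N3-C5 distance of 1.47 Å at the path's product end. For the new bond, the optimised structures have a C5-C1 length of 1.54 Å at the path's product end and a C5-C1 distance of 2.27 Å in the transition structure. The guess of 2.31 Å for C5-C1 ended up 0.04 Å too long. The potential aims to copy ωB97M-V with def2-TZVPD.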